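On seeing the structures, the forecaster thought of a dipole adding across a triple bond, and it expected the five-membered ring to close at one saddle point. The forecaster reasoned that the alkyne carries a substituent on each of its carbons, so the approach of the azide should be harder than at an alkyne with a free end. The forecaster argued that the methyl group would give no help to the dipole. The bromine was expected to make up part of that cost through the alkyne's empty orbital. The forecaster assumed that the azide would have to bend and the alkyne would have to deform before any bonding could pay. It reasoned that the climb should come out somewhat above that of the simplest pair of this kind. For the geometry, the forecaster pictured the side where the allyl-bearing nitrogen meets the methyl-bearing carbon as the harder one to close, so that contact should be the longer of the two. The terminal nitrogen was expected to reach the bromine-bearing carbon more readily and to give the shorter contact. The forecaster judged that the new bonds would stand about midway in their formation, so the saddle point should be central on the path.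

The drawn structures fix the bookkeeping. The reaction is `C=CC[N:4]=[N+:9]=[N-:5].C[C:1]#[C:7]Br>>C=CC[n:4]1[n:9][n:5][c:7](Br)[c:1]1C`, and partner A is `C=CC[N:4]=[N+:9]=[N-:5]`, which bears N4, N5 and N9, and partner B is `C[C:1]#[C:7]Br`, which bears C1 and C7. N4 carries the allyl group and N5 is the azide's terminal nitrogen. C1 carries the methyl group and C7 the bromine. N4-C1 forms and N5-C7 forms, and the product `C=CCn1nnc(Br)c1C` holds a ring of five atoms.

Geometry comes before energy. In the optimised saddle point the contact on the methyl side appears as N4-C1 measuring 2.22 Å at the transition state. On that distance, the forecast of 2.27 Å for N4-C1 was 0.05 Å too long, which counts as a hit. The contact on the bromine side appears as N5-C7 measuring 2.21 Å. The forecast of 2.15 Å for N5-C7 was 0.06 Å too short, which counts as a hit. At the far end these contacts have become ring bonds, with N4-C1 measuring 1.36 Å at the product end of the path and N5-C7 measuring 1.35 Å.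

The energy question needs a convention, stated once: the level is ωB97M-V/def2-TZVP//B3LYP-D3(BJ)/def2-SVP in the gas phase and the energies are given in electronic energy, unless something else is named; a barrier is counted from the complex of the two partners. How the cost is divided between the two molecules is given by a decomposition, in which the 17.2 kcal/mol of electronic energy to distort partner A, the 11.1 kcal/mol of electronic energy to distort partner B and the electronic interaction energy of -13.2 kcal/mol between them add up to the barrier of 15.1 kcal/mol in electronic energy above the separated molecules at B3LYP-D3(BJ)/def2-SVP in the gas phase. The frontier orbitals are also available, and the gap from the HOMO of partner A to the LUMO of partner B at B3LYP-D3(BJ)/def2-SVP, 7.4 eV, is larger than the gap from the HOMO of partner B to the LUMO of partner A at B3LYP-D3(BJ)/def2-SVP, 6.1 eV. For the medium, going from the gas phase to the SMD (solvation model based on density) continuum model of acetonitrile at B3LYP-D3(BJ)/def2-SVP, in electronic energy, moves the barrier, counted from the separated molecules, by 0.3 kcal/mol, which counts as about the same. The reaction ends with a reaction energy of -75.3 kcal/mol in electronic energy between the minima at the two ends of the path at ωB97M-V/def2-TZVP//B3LYP-D3(BJ)/def2-SVP in the gas phase. For the climb itself the calculation yields a barrier in electronic energy above the complex of the two partners at ωB97M-V/def2-TZVP//B3LYP-D3(BJ)/def2-SVP in the gas phase that comes to 24.2 kcal/mol. Set against this value, the blind forecast of 28.0 kcal/mol for the barrier in electronic energy above the complex of the two partners at ωB97M-V/def2-TZVP//B3LYP-D3(BJ)/def2-SVP in the gas phase was 3.8 kcal/mol too high.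

What remains is the place of the saddle point along the path, which is read from bond orders; the charges are IAO charges and the bond orders are of Wiberg's kind, in the IAO basis, at B3LYP-D3(BJ)/def2-SVP. The two new contacts carry an N4-C1 bond order of 0.25 at the transition state and an N5-C7 bond order of 0.28. Within the partners, the computed structure has an N9-N5 bond order of 2.14 and a C1-C7 bond order of 2.46. Expressed as progress, the two forming bonds have made 20% of their change in bond order on average. The calculation also assigns a synchronicity of 0.99 at the transition state. As to where the saddle point lies, the blind forecast that the transition state would be central does not hold: the saddle point is early.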